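`[BH3-:7][NH3+:5].CC(C)(Cl)[CH:3]=[O:1]`

Notes for later, this step only. Bonds to make: H5-O1 and H7-C3. Bonds to break: H5-N5 and B7-H7. As drawn: `[BH3-:7][NH3+:5].CC(C)(Cl)[CH:3]=[O:1]>>[BH2:7][NH2:5].CC(C)(Cl)[CH2:3][OH:1]`. As drawn, from left to right, this step is a transfer of two hydrogens from an amine borane to a carbonyl group.

On the left, `[BH3-:7][NH3+:5]` carries a formal minus on B7 and a formal plus on N5, with H7 on B7 and H5 on N5. B7 and N5 are bonded to each other, so the two hydrogens that leave start on adjacent atoms. In `CC(C)(Cl)[CH:3]=[O:1]`, C3 is the carbonyl carbon, double-bonded to O1, and the carbon next to it holds a chlorine and two methyl groups. C3 and O1 are adjacent as well, so H7 goes to the carbon, H5 goes to the oxygen, and C3-O1 drops to a single bond. On the right stand `[BH2:7][NH2:5]` and `CC(C)(Cl)[CH2:3][OH:1]`, where the chlorine still sits on its carbon, O1 holds the former H5 and C3 holds the former H7. In `[BH2:7][NH2:5]`, B7 and N5 each hold two hydrogens.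

Now the conventions for every number below. Throughout, the bond orders are of Wiberg's kind, in the IAO basis and the charges are IAO charges. Energies are given in electronic energy at B3LYP-D3(BJ)/def2-SVP in the gas phase, unless something else is named, and a barrier is counted from the complex of the two partners.

Where does the transition state lie? The transition state comes at 42% of the stretch of the path in which the bonds change. Take H5, between N5 and O1, and H7, between B7 and C3: at 42% of the stretch of the path in which the bonds change the electronic energy at B3LYP-D3(BJ)/def2-SVP in the gas phase is 8.4 kcal/mol above the complex of the two partners, with H5-O1 at 1.43 Å (bond order 0.24), H7-C3 at 1.43 Å (0.38), H5-N5 at 1.11 Å (0.65), B7-H7 at 1.34 Å (0.56). How far have the four bonds come by this point? The four forming and breaking bonds have made 32% of their change in bond order at the transition state, on average: by that measure (under 40% early, over 60% late) it is early; where it lies on the way, in per cent of the stretch, is another measure.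

How high is the barrier? The calculation gives a barrier in electronic energy above the complex of the two partners at B3LYP-D3(BJ)/def2-SVP in the gas phase that comes to 8.4 kcal/mol. Right beside it stands a barrier in electronic energy above the complex of the two partners at ωB97M-V/def2-TZVP//B3LYP-D3(BJ)/def2-SVP in the gas phase that comes to 11.5 kcal/mol.

Do H5-O1 and H5-N5 change together, or one after the other? Along the path H5-O1 and H5-N5 change together. For the record, H5-O1 reaches half of its change at 51% of the stretch of the path in which the bonds change, and H5-N5 reaches half of its change at 52% of that stretch. And the pair at H7, B7-H7 and H7-C3: how do those two stand at the transition state? B7-H7 and H7-C3 are about equally far along at the transition state. Across the two hydrogens, how do these bonds compare with H5-O1 at the transition state? At the transition state, H5-O1 is less advanced than B7-H7, and at the transition state, H5-O1 is less advanced than H7-C3. The path runs in one stage.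

Now the former H5 on O1 and the former H7 on C3 once more: at 98% of the stretch of the path in which the bonds change the electronic energy at B3LYP-D3(BJ)/def2-SVP in the gas phase is 13.7 kcal/mol below the complex of the two partners, with H5-O1 at 0.97 Å (bond order 0.79), H7-C3 at 1.11 Å (0.88), H5-N5 at 1.88 Å (0.08), B7-H7 at 1.95 Å (0.06). At 98% of that stretch the path is not yet at its end: the energy there lies 4.4 kcal/mol above the minimum at the product end of the path. Overall the step comes with a reaction energy of -18.1 kcal/mol in electronic energy between the minima at the two ends of the path at B3LYP-D3(BJ)/def2-SVP in the gas phase.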